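In `C[C:7](C)([S@@+:1](c1cccc(F)c1)[CH2-:9])[CH3:8]`, S1 bears a formal positive charge and three carbon groups: a meta-fluorophenyl ring, the methylene carbon C9 with a formal negative charge, and a tert-butyl group joined through its quaternary carbon C7. C8 is one of the three methyl carbons on C7, and H8 sits on C8.

Read as a whole, the step is `C[C:7](C)([S@@+:1](c1cccc(F)c1)[CH2-:9])[CH3:8]>>Fc1cccc([S:1][CH3:9])c1.C[C:7](C)=[CH2:8]`. The step drawn here, read from left to right, is an alpha',beta elimination of a free sulfonium ylide over five centres, the ylide carbon taking the beta hydrogen, giving an alkene and a sulfide.

Which bonds have to change? One bond forms, H8-C9, and two break, H8-C8 and C7-S1. C8-C7 rises to a double bond, and C9 becomes the methyl group of the sulfide.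

What should these groups do to the sequence of events? One would expect the tertiary carbon C7 to stabilize positive charge as C7-S1 lengthens. The forecaster reasoned that the positively charged sulfur with its fluorinated ring would be an excellent leaving partner. It reasoned that C7-S1 cleavage should therefore run ahead of the proton transfer. The forecaster thought that the strongly basic carbanion at C9 would not need much bonding to H8 to drive the step. The forecaster reasoned that the high energy of the charge-separated ylide should keep the barrier down.

What does the saddle point look like? The path sets out from an H8-C8 distance of 1.10 Å at the reactant end of the path and a C7-S1 distance of 1.93 Å, and it ends with an H8-C9 distance of 1.10 Å at the product end of the path. Between these ends, the optimised structure has 1.82 Å for H8-C9 and 1.18 Å for H8-C8 and 2.39 Å for C7-S1 at the transition state. The forecast of 2.35 Å for C7-S1 came out 0.04 Å too short, which counts as a hit. On the forming bond, the forecast of 1.45 Å for H8-C9 came out 0.37 Å too short.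

Which motion carries the molecule across this point? The calculation locates the saddle point with a single imaginary frequency of 323i cm-1. Of the stretching of the three forming and breaking bonds in the imaginary mode, H8-C9 makes up 78%.

By bond order is meant the Wiberg bond order in the IAO basis, by charge the IAO charge, at B3LYP-D3(BJ)/def2-SVP. How far has each bond come on that measure? C7-S1 stands at 51% of its change in bond order at the transition state, and H8-C9 stands at 22% of its change in bond order. The blind forecast that C7-S1 would be further along than H8-C9 at the transition state holds: at the transition state, C7-S1 is further along than H8-C9. Along the path H8-C8 and H8-C9 change together. Across all three bonds, the three forming and breaking bonds have made 32% of their change in bond order on average at the transition state. This is an early transition state, and along the path the bonds change in one stage.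

How high is the climb to this point? Unless something else is named, barriers are counted from the minimum at the reactant end of the path and given in electronic energy, in the gas phase, at ωB97M-V/def2-TZVP//B3LYP-D3(BJ)/def2-SVP. Level after level on the same structures (the saddle point and the minima on both sides, from B3LYP-D3(BJ)/def2-SVP), the barrier in electronic energy above the minimum at the reactant end of the path in the gas phase reads 9.4 kcal/mol at B3LYP-D3(BJ)/def2-SVP, 10.7 kcal/mol at B3LYP/6-31G(d), 10.9 kcal/mol at B3LYP-D3(BJ)/6-31G(d), 15.8 kcal/mol at M06-2X/6-311+G(d,p) and 19.2 kcal/mol at ωB97M-V/def2-TZVP. The blind forecast of 18.0 kcal/mol for the barrier in electronic energy above the minimum at the reactant end of the path at ωB97M-V/def2-TZVP//B3LYP-D3(BJ)/def2-SVP in the gas phase came out 1.2 kcal/mol too low, which counts as a hit.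

Where does the step end? The path closes with a -35.9 kcal/mol reaction energy between the minima at the two ends of the path, in electronic energy at ωB97M-V/def2-TZVP//B3LYP-D3(BJ)/def2-SVP in the gas phase.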